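In the diene `C/[CH:7]=[CH:3]/[CH:8]=[CH:5]/OC` a methoxy group sits on C5 and a methyl group on C7, the two ends of the four-carbon chain C5, C8, C3, C7. The aldehyde `C[CH:2]=[O:1]` carries a methyl group on its carbonyl carbon C2, which is doubly bonded to O1. In the product `CO[C@@H:5]1[CH:8]=[CH:3][C@H:7](C)[C@@H:2](C)[O:1]1` two new bonds are drawn. C7-C2 forms and C5-O1 forms. C3-C8 rises to a double bond, while C7-C3, C8-C5 and C2-O1 each drop to a single bond. At the transition state the reacting atoms form a ring of six atoms, in the exo shape.

The forecaster reasoned that an aldehyde bearing nothing but a methyl group would be a weak partner even for a diene with a methoxy group. It reasoned that without acid assistance the climb in the gas phase should be a real one. For the overall energy change the forecaster expected a release of energy. It argued that the carbonyl double bond given up should be only partly repaid by the new carbon-oxygen single bond, and that the two methyl groups on neighbouring ring atoms should take a further share away.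

A convention comes before any energy: what follows is electronic energy at ωB97M-V/def2-TZVP on geometries from B3LYP-D3(BJ)/def2-SVP in the gas phase wherever nothing else is named, with each barrier counted from the separated molecules. For this saddle point the calculation finds a barrier in electronic energy above the separated molecules at ωB97M-V/def2-TZVP//B3LYP-D3(BJ)/def2-SVP in the gas phase that comes to 23.2 kcal/mol. The blind forecast of 23.0 kcal/mol for the barrier in electronic energy above the separated molecules at ωB97M-V/def2-TZVP//B3LYP-D3(BJ)/def2-SVP in the gas phase came out 0.2 kcal/mol too low, which counts as a hit. On the energy balance of the two sides, the blind forecast of -21.0 kcal/mol for the reaction energy in electronic energy between the separate, relaxed molecules of the two sides at ωB97M-V/def2-TZVP//B3LYP-D3(BJ)/def2-SVP in the gas phase came out 8.5 kcal/mol too high.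

The same saddle point carries other numbers once the kind of energy changes. Zero-point energy is the vibrational energy that a molecule keeps even in its lowest state. With this term included, going from electronic energy to electronic energy with zero-point energy at B3LYP-D3(BJ)/def2-SVP in the gas phase raises the barrier, counted from the separated molecules, by 2.3 kcal/mol. For the enthalpy, going from electronic energy to enthalpy at B3LYP-D3(BJ)/def2-SVP in the gas phase raises the barrier, counted from the separated molecules, by 1.1 kcal/mol. The next kind of energy yields a barrier in free energy (harmonic, 1 atm) above the separated molecules at ωB97M-V/def2-TZVP//B3LYP-D3(BJ)/def2-SVP in the gas phase that comes to 38.6 kcal/mol. With the low modes treated separately there is a barrier in free energy (low modes after Grimme, 1 atm) above the separated molecules at ωB97M-V/def2-TZVP//B3LYP-D3(BJ)/def2-SVP in the gas phase that comes to 38.9 kcal/mol. Changing the standard state leaves a barrier in free energy (low modes after Grimme, 1 M) above the separated molecules at ωB97M-V/def2-TZVP//B3LYP-D3(BJ)/def2-SVP in the gas phase that comes to 37.0 kcal/mol.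

The geometries can be kept and the level varied: the barrier in electronic energy above the separated molecules in the gas phase, always with the saddle point and the minima on both sides as optimised at B3LYP-D3(BJ)/def2-SVP, comes to 18.6 kcal/mol at B3LYP-D3(BJ)/def2-SVP, 18.3 kcal/mol at B3LYP-D3(BJ)/6-31G(d), 22.2 kcal/mol at B3LYP-D3(BJ)/def2-TZVP, 20.3 kcal/mol at M06-2X/6-31G(d) and 23.2 kcal/mol at ωB97M-V/def2-TZVP. Against the geometry's own level, going from B3LYP-D3(BJ)/def2-SVP to B3LYP-D3(BJ)/def2-TZVP//B3LYP-D3(BJ)/def2-SVP, in electronic energy in the gas phase, raises the barrier, counted from the separated molecules, by 3.6 kcal/mol. The medium comes as the final variable. For toluene, going from the gas phase to the SMD (solvation model based on density) continuum model of toluene at B3LYP-D3(BJ)/def2-SVP, in electronic energy, raises the barrier, counted from the separated molecules, by 1.4 kcal/mol. For acetonitrile, going from the gas phase to the SMD (solvation model based on density) continuum model of acetonitrile at B3LYP-D3(BJ)/def2-SVP, in electronic energy, raises the barrier, counted from the separated molecules, by 1.8 kcal/mol.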